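Start with the bonds to be made and broken, as this drawing has them: `O=C(C(F)(F)F)[C:6](/[CH:4]=[CH:2]\[CH:5]=[CH2:3])=[C:8]=[O:9]>>O=C(C(F)(F)F)[C:6]1=[CH:4][CH:2]=[CH:5][CH2:3][C:8]1=[O:9]`. You can see that C8-C3 forms, and that is the one new bond. C8-C6, C4-C2 and C5-C3 each drop to a single bond, and C6-C4 and C2-C5 each rise to a double bond. The product carries a six-membered ring. As drawn, from left to right, this step is a six-electron ring closure of a dienylketene to a cyclohexa-2,4-dienone.

Now, what sits on the reacting atoms? C8 is the ketene carbon, C3 is the methylene end of the chain, and C6, next to C8, carries the trifluoroacetyl group. So you have two questions to keep in mind: what charge does each end of the new bond carry, and how far along is the saddle point?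

The bond orders are of Wiberg's kind, in the IAO basis and the charges are IAO charges, at B3LYP-D3(BJ)/def2-SVP. Take the charges: the ketene carbon starts with a charge of 0.48 e on C8 at the reactant end of the path, beside a charge of -0.28 e on C3. At the saddle point you find a charge of 0.41 e on C8 at the transition state, beside a charge of -0.32 e on C3.

How long is the new bond there? The optimised structure has a C8-C3 distance of 2.17 Å, and the path closes on a C8-C3 distance of 1.53 Å at the product end of the path. How far has it come? You read C8-C3 with a bond order of 0.31 at the transition state, and C8-C3 has covered 31% of the way to its product bond order. What about the drawn double bonds? The saddle point has C8-C6 with a bond order of 1.35, C4-C2 with a bond order of 1.62 and C5-C3 with a bond order of 1.59. And the two drawn single bonds? There you see C6-C4 with a bond order of 1.19 and C2-C5 with a bond order of 1.23. Where does that place the saddle point? The transition state is early, and the path has a single stage.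

So how high is the climb? Barriers are counted from the minimum at the reactant end of the path; unless something else is named they are given in electronic energy, in the gas phase, at M06-2X/def2-TZVP//B3LYP-D3(BJ)/def2-SVP. The calculation gives a barrier of 11.7 kcal/mol in electronic energy above the minimum at the reactant end of the path at M06-2X/def2-TZVP//B3LYP-D3(BJ)/def2-SVP in the gas phase. And where does the step end? It closes with a reaction energy in electronic energy between the minima at the two ends of the path at M06-2X/def2-TZVP//B3LYP-D3(BJ)/def2-SVP in the gas phase that comes to -21.4 kcal/mol.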